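How high is the barrier of this step, and how long are the changing bonds at its transition state?

Let us begin with what the forecaster could see: the structures of the reaction, and no number from any calculation. Here is the step: `c1cc(ccc1/C=C/C#N)NC(/C=C1\C[C@H]([C@@](OCC(F)(F)F)([O-:3])[NH2+:5]CCC)Nc2cc(Cl)cc(Cl)c12)=O.[O:10]=[c:8]1cccc[nH:9]1>>Clc1cc2N[C@@H]([C@@]([NH:5]CCC)(OCC(F)(F)F)[OH:3])C/C(c2c(Cl)c1)=C\C(=O)Nc1ccc(/C=C/C#N)cc1.c1[c:8]([n:9]ccc1)[OH:10]`. The step is a proton relay through 2-pyridone that turns a zwitterionic tetrahedral adduct into the neutral one.

Read the drawing slowly. One carbon of the substrate bears the trifluoroethoxy group, O3 with a formal negative charge, and N5 with a formal positive charge. The pyridone carries H9 on N9, and its oxygen O10 sits on C8. Bonds O3-H9 and H5-O10 form, while N5-H5 and N9-H9 break.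

The forecaster reasoned that an ammonium next to an alkoxide on one carbon would be a very high-energy arrangement in the gas phase. Removing that charge separation should release a great deal of energy, and the step should run strongly downhill. The forecaster judged that the trifluoroethoxy group would temper the basicity of O3 only somewhat. It reasoned that the two oxygens on the central carbon would make the ammonium fairly acidic. An early transition state should keep the barrier down, and little reorganisation should be needed.

For the two protons, the forecaster argued that O3 would pull hard on H9, whereas O10 should be a weak base until N9 begins to give up its proton. At the saddle point H9 should sit roughly between N9 and O3, whereas H5 should sit closer to N5 than to O10.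

Now for the calculation. Both geometries and energies are those of a neural network potential named OrbMol v2. The scale is gas-phase electronic energy, from the path's first minimum; at the start of the path the molecules form a single complex.

Ask first how high the step climbs. The step has a barrier of 5.8 kcal/mol. The blind forecast of 3.0 kcal/mol for the barrier ended up 2.8 kcal/mol too low. Across the step as a whole there is a -2.1 kcal/mol reaction energy between the minima at either end, the products lying together as one complex. At this level, and between these minima, the step runs less downhill than the forecaster expected. Just one starting arrangement and conformer of the partners was followed.

Turn next to the bonds, one picture at a time. The two bonds that break appear with N5-H5 of length 1.05 Å at the reactant end of the path and N9-H9 at 1.04 Å at the start of the path. The two bonds that form appear with O3-H9 at 1.00 Å at the path's product end and H5-O10 at 1.00 Å in the path's last minimum. Between these pictures stands the saddle point, with an N5-H5 distance of 1.21 Å at the transition state and O3-H9 at 1.19 Å in the transition structure.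

Bond orders describe the same picture in another way. The bond orders are of Wiberg's kind, taken from GFN2-xTB. Around H9 the saddle point has a bond order of 0.46 for O3-H9 at the saddle and a bond order of 0.41 for N9-H9. Around H5 it has a bond order of 0.52 for N5-H5 and a bond order of 0.36 for H5-O10. In the pyridone there is a bond order of 1.32 for O10-C8.

Two distances remain, and each has a verdict beside it. On the pyridone nitrogen, the computed structure shows N9-H9 at 1.30 Å at the saddle. The guess of 1.30 Å for N9-H9 came out right to the printed digit. On the pyridone oxygen, the saddle point shows H5-O10 of length 1.29 Å at the transition state. The forecast of 1.45 Å for H5-O10 proved 0.16 Å too long. The potential mimics ωB97M-V with def2-TZVPD. The energy of the saddle point was lowered by three tenths of a kcal/mol, a correction fitted to DFT on similar steps. Zero-point energy is not part of the electronic energies, while a hydrogen moves in this step.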